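What sits at the reacting atoms, read off the drawing: `[CH3:9][OH:7].C/[N:6]=[CH:5]/c1ccccc1Cl>>[CH2:9]=[O:7].C[NH:6][CH2:5]c1ccccc1Cl`. As drawn, from left to right, this step is an uncatalysed transfer of two hydrogens from an alcohol to an imine. The alcohol is methanol, `[CH3:9][OH:7]`: C9 carries three hydrogens, H9 among them, and its one heavy neighbour is O7, which carries H7. The imine is `C/[N:6]=[CH:5]/c1ccccc1Cl`, with a double bond between C5 and N6. N6 bears a methyl group. C5 bears one hydrogen and a benzene ring, and chlorine sits on the ring carbon next to the point of attachment. On the product side, methanol has become formaldehyde, `[CH2:9]=[O:7]`, and the imine has become the amine `C[NH:6][CH2:5]c1ccccc1Cl`. In formaldehyde, C9 keeps two hydrogens and O7 has none. In the amine, N6 carries the methyl group, the former H7 and C5, while C5 now has two hydrogens next to the ring. Two bonds are new: H9-C5 and H7-N6. Two are gone: H9-C9 and O7-H7. H9 passes from C9 to C5, and H7 passes from O7 to N6. C9-O7 rises to a double bond. C5-N6 drops to a single bond. All energies are electronic energies in the gas phase; one set of geometries, optimised at B3LYP-D3(BJ)/def2-SVP, serves both levels; each reaction energy is taken between the separate, relaxed molecules of the two sides. This step's reaction energy reads 1.8 kcal/mol at B3LYP-D3(BJ)/def2-SVP and 2.0 kcal/mol at ωB97M-V/def2-TZVP: a shift of +0.2 kcal/mol. Among the 168 steps counted for this class, the median shift is +1.7 kcal/mol and eight of ten fall between +0.2 kcal/mol and +2.8 kcal/mol; this step is among those counted and lies at the lower end of that span. For a further step of this class, its reaction energy at B3LYP-D3(BJ)/def2-SVP plus 1.7 kcal/mol stands for the one at ωB97M-V/def2-TZVP, allowing 1.5 kcal/mol, that span's farthest reach from its median; the margin tells how well the one level can stand in for the other in this class, not how accurate either is. For this step the rule yields 1.8 kcal/mol plus 1.7 kcal/mol, that is 3.5 kcal/mol; at ωB97M-V/def2-TZVP the calculation gives 2.0 kcal/mol; the two values lie 1.5 kcal/mol apart, inside the margin.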